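`O=[C:1]=[C:7](Br)Br.[CH:5]#[CH:6]`

Two bromine atoms sit on C7 and an oxygen sits on C1 in `O=[C:1]=[C:7](Br)Br.[CH:5]#[CH:6]>>O=[C:1]1[C:7](Br)(Br)[CH:6]=[CH:5]1`, while C5 and C6 carry one hydrogen each. The step drawn here, read from left to right, is a [2+2] cycloaddition of a ketene with an alkyne to a cyclobutenone. On the left stand two separate molecules: the ketene `O=[C:1]=[C:7](Br)Br`, in which C1 is the central carbon of the chain from oxygen to C7, and the alkyne `[CH:5]#[CH:6]`, whose two carbons C5 and C6 are joined by a triple bond. On the right stands one molecule, the cyclobutenone `O=[C:1]1[CH:5]=[CH:6][C:7]1(Br)Br`, which contains a four-membered ring. Two bonds are new on the product side. C7-C6 forms between the carbon bearing the bromines and one alkyne carbon. C1-C5 forms between the carbonyl carbon and the other alkyne carbon. The ring runs from C1 to C7, on to C6, then C5, and back to C1. No atom leaves either molecule, and no link between two atoms is lost. C7-C1, drawn double in the ketene, drops to a single bond. C5-C6, drawn triple in the alkyne, is drawn double in the product. Throughout this class two molecules become one; both reaction energies are differences between the separate, relaxed molecules of the two sides, product side less reactant side; the geometries, the harmonic frequencies and the energies all come from one level, B3LYP-D3(BJ)/def2-SVP in the gas phase; free energies are for ideal gases at 298.15 K, each species at 1 atm. The correction of this step is +14.4 kcal/mol: its reaction energy is -54.2 kcal/mol in electronic energy and -39.8 kcal/mol in free energy. +11.8 kcal/mol is the entropy term by itself: two freely moving molecules have become one, which trades translation and rotation for vibration; zero-point energy and thermal enthalpy make up the other +2.6 kcal/mol of the correction. Whatever the class, over 22,021 computed steps in which two molecules become one, the largest with 28 non-hydrogen atoms, +18.1 kcal/mol is the median correction, and from +16.1 kcal/mol to +19.7 kcal/mol lie four in five; where no class is known, add 18.1 kcal/mol to the electronic reaction energy and keep a margin of 2.0 kcal/mol. That count is mostly of cycloadditions, though, and a whole class of any kind can lie outside its margin, often at about 15 kcal/mol. +15.9 kcal/mol is the median correction of 76 counted steps of this one class; four in five of them lie from +15.0 kcal/mol to +17.3 kcal/mol; the step told here stands under that range. The reaction energy in free energy of a further step of this class is estimated by its electronic reaction energy plus 15.9 kcal/mol, the margin being 1.4 kcal/mol, that range's farthest reach from its median; both margins are on the correction between the two kinds of energy, neither on the level's own error. Worked on this step, the rule by the count of molecules gives -36.1 kcal/mol; computed: -39.8 kcal/mol; 3.7 kcal/mol apart, outside the count's margin of 2.0 kcal/mol. With the class known, -54.2 kcal/mol plus 15.9 kcal/mol comes to -38.3 kcal/mol, which leaves 1.5 kcal/mol to the computed -39.8 kcal/mol, outside the class's margin of 1.4 kcal/mol; the nearer estimate is the class's.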